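`CC(O)[NH:1][O:9][CH3:6]`

C6-N1 has to be made and C6-O9 has to be broken in the step `CC(O)[NH:1][O:9][CH3:6]>>C[C@H](O)[N@@H+:1]([O-:9])[CH3:6]`. The class of this step gathers steps that start from one molecule, drawn from two public data sets and recomputed alike, in each of which, as here, a carbon-nitrogen bond forms and a carbon-oxygen bond breaks. Of a structure only the changing bonds, and which of them have an atom in common, decide on membership; 10 non-hydrogen atoms is the largest member's size. The reactant `[CH3:6][O:9][NH:1]C(C)O` is an acyclic molecule built around a nitrogen-oxygen bond. N1 carries one hydrogen, O9 and a carbon that itself bears a methyl group, a hydroxyl group and one hydrogen. O9 has no hydrogen and links N1 to C6. C6 is the carbon of a methyl group, with three hydrogens and O9 as its sole heavy neighbour. The two changing bonds have C6 in common. N1 and O9, the other ends of these bonds, are neighbours in the reactant, so C6 stands two bonds from N1 as drawn. In the product `C[C@H](O)[N@H+:1]([CH3:6])[O-:9]`, the new bond C6-N1 places the methyl group on nitrogen. N1 now bears a formal positive charge, and O9, with C6-O9 lost, is bonded to N1 alone and bears a formal negative charge. The product is drawn with a defined configuration at N1 and at the carbon bearing the hydroxyl group, and the reactant is drawn with none. Gas phase, electronic energies, barriers from the minimum at the reactant end of the path; the geometries come from B3LYP-D3(BJ)/def2-SVP. 74.9 kcal/mol at B3LYP-D3(BJ)/def2-SVP, 74.3 kcal/mol at ωB97M-V/def2-TZVP: this step's barrier moves by -0.6 kcal/mol between the two. The 120 steps of its class computed alike show -0.6 kcal/mol in the median for that change, eight of ten between -2.1 kcal/mol and +3.6 kcal/mol: this step lies inside that span. A median move of -0.6 kcal/mol is less than the scatter around it: the allowance counts for more than the median; what carries over to a next step computed alike is the barrier at B3LYP-D3(BJ)/def2-SVP plus the class's median, with an allowance of 4.2 kcal/mol, as an estimate of the barrier at ωB97M-V/def2-TZVP: the sum lay that near in eight of ten or more of the steps counted. If nothing is added, this step's barrier at B3LYP-D3(BJ)/def2-SVP is 0.6 kcal/mol off the one at ωB97M-V/def2-TZVP; once the median is added the distance is 0.0 kcal/mol (the sum: 74.3 kcal/mol): within the allowance. This step is itself among the 120 steps counted.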